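How high is the barrier of this hydrogen shift, and how far does the number differ from one level of theory to another?

Begin with the bonds that have to be made and broken, as drawn in `C[C:4]([CH3:6])=[CH:1][N-:5][N+:10]#[C:2]c1ccc(F)cc1>>C[C:4](=[CH2:6])/[CH:1]=[N:5]\[N:10]=[CH:2]\c1ccc(F)cc1`: H6-C2 forms and H6-C6 breaks. H6 starts on C6, a methyl carbon attached to C4, and ends on C2, the carbon that bears the fluorophenyl ring. The chain between those two carbons runs through C4, C1, N5 and N10. In the drawn product, C6-C4 rises to a double bond, C1-N5 rises to a double bond, C4-C1 drops to a single bond, and N10-C2 drops from a triple to a double bond. N5 and N10 carry formal charges in the reactant and none in the product.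

The step drawn here, read from left to right, is a [1,6] shift of hydrogen from a methyl group, cis to the dipole on the far carbon of the vinyl group, to the nitrile carbon of an N-vinyl nitrile imine, giving an azine. This shift is one of two rival steps of this nitrile imine, and this calculation does not show it to beat the other, ring closure to a 4H-pyrazole.

The saddle point and the minima on both sides were optimised at B3LYP-D3(BJ)/def2-SVP, and every other level below is a single point on those structures. Two questions are open. How high does the saddle point stand above the reactant? And how far does that number differ from level to level?

The setting, unless another is named: electronic energy, B3LYP-D3(BJ)/def2-SVP, the gas phase, with a barrier measured from the reactant at its lowest located minimum. For the structures as optimised, the calculation gives a barrier that comes to 20.7 kcal/mol in electronic energy above the reactant at its lowest located minimum at B3LYP-D3(BJ)/def2-SVP in the gas phase. The same method with the other basis set shows a barrier that comes to 19.7 kcal/mol in electronic energy above the reactant at its lowest located minimum at B3LYP-D3(BJ)/6-31G(d)//B3LYP-D3(BJ)/def2-SVP in the gas phase. The next level in the series offers a barrier that comes to 22.4 kcal/mol in electronic energy above the reactant at its lowest located minimum at B3LYP/def2-SVP//B3LYP-D3(BJ)/def2-SVP in the gas phase. Its partner on the other basis set offers a barrier that comes to 21.3 kcal/mol in electronic energy above the reactant at its lowest located minimum at B3LYP/6-31G(d)//B3LYP-D3(BJ)/def2-SVP in the gas phase. Two different functionals close the series, and the first of them brings a barrier that comes to 21.2 kcal/mol in electronic energy above the reactant at its lowest located minimum at ωB97M-V/def2-TZVP//B3LYP-D3(BJ)/def2-SVP in the gas phase. The second brings a barrier that comes to 20.7 kcal/mol in electronic energy above the reactant at its lowest located minimum at ωB97X-D/6-311+G(d,p)//B3LYP-D3(BJ)/def2-SVP in the gas phase.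

What separates the two ends of the step in energy? Taking the levels in the same order, the calculation has a -24.3 kcal/mol reaction energy in electronic energy between the reactant and the product, each at its lowest located minimum at B3LYP-D3(BJ)/def2-SVP in the gas phase and a -26.4 kcal/mol reaction energy in electronic energy between the reactant and the product, each at its lowest located minimum at B3LYP-D3(BJ)/6-31G(d)//B3LYP-D3(BJ)/def2-SVP in the gas phase. The next pair brings a -23.3 kcal/mol reaction energy in electronic energy between the reactant and the product, each at its lowest located minimum at B3LYP/def2-SVP//B3LYP-D3(BJ)/def2-SVP in the gas phase and a -25.5 kcal/mol reaction energy in electronic energy between the reactant and the product, each at its lowest located minimum at B3LYP/6-31G(d)//B3LYP-D3(BJ)/def2-SVP in the gas phase. The final pair brings a -31.0 kcal/mol reaction energy in electronic energy between the reactant and the product, each at its lowest located minimum at ωB97M-V/def2-TZVP//B3LYP-D3(BJ)/def2-SVP in the gas phase and a -29.2 kcal/mol reaction energy in electronic energy between the reactant and the product, each at its lowest located minimum at ωB97X-D/6-311+G(d,p)//B3LYP-D3(BJ)/def2-SVP in the gas phase.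

Now set each barrier beside the one from the level that gave the structures. Start with the basis set: with B3LYP-D3(BJ)/def2-SVP as the reference, B3LYP-D3(BJ)/6-31G(d)//B3LYP-D3(BJ)/def2-SVP moves the barrier, counted from the reactant at its lowest located minimum, by no more than 1.0 kcal/mol, in electronic energy in the gas phase: the two values count as about the same. Next, with B3LYP-D3(BJ)/def2-SVP as the reference, B3LYP/def2-SVP//B3LYP-D3(BJ)/def2-SVP gives a barrier, counted from the reactant at its lowest located minimum, that is 1.7 kcal/mol higher, in electronic energy in the gas phase. Then, with B3LYP-D3(BJ)/def2-SVP as the reference, B3LYP/6-31G(d)//B3LYP-D3(BJ)/def2-SVP moves the barrier, counted from the reactant at its lowest located minimum, by no more than 0.6 kcal/mol, in electronic energy in the gas phase: the two values count as about the same. Turning to the two different functionals, with B3LYP-D3(BJ)/def2-SVP as the reference, ωB97M-V/def2-TZVP//B3LYP-D3(BJ)/def2-SVP moves the barrier, counted from the reactant at its lowest located minimum, by no more than 0.5 kcal/mol, in electronic energy in the gas phase: the two values count as about the same. Finally, from B3LYP-D3(BJ)/def2-SVP to ωB97X-D/6-311+G(d,p)//B3LYP-D3(BJ)/def2-SVP the barrier, counted from the reactant at its lowest located minimum, moves by 0.0 kcal/mol: the two values count as about the same; both barriers are in electronic energy in the gas phase.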